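In `C[O:5][C:8][CH2:6]c1cccc(C(F)(F)F)c1>>C[O:5]/[CH:8]=[CH:6]\c1cccc(C(F)(F)F)c1`, one bond has to be made, H6-C8, and one has to be broken, H6-C6. The step drawn here, read from left to right, is a 1,2-shift of hydrogen in a singlet carbene. The reactant is a neutral molecule, and the discussion of this case can begin with its two reacting carbons. C8 is the carbene carbon: as drawn, it has two bonds and carries no hydrogen. One of these bonds goes to the oxygen O5, the other to the neighbouring carbon C6. O5 carries a methyl group, and the two form a methoxy group on C8. C6 is a saturated carbon with four single bonds: one to C8, one to H6, one to a second hydrogen that bears no label, and one to a carbon of a benzene ring. The ring carries one other substituent, a trifluoromethyl group, in the meta position relative to C6: a single ring carbon with its hydrogen lies between the two points of attachment. The three fluorines of that group are all bonded to its one carbon. Of the two hydrogens on C6, H6 is the one that changes its partner; the other remains on C6 in the drawing. The drawings fix which atoms are joined, and the chain of heavy atoms reads the same on both sides: methyl carbon, O5, C8, C6, ring. Reactant and product are therefore isomers, and the methyl group, the ring and the trifluoromethyl group stand outside the bonds that are made and broken. In the product, H6-C8 is the new bond and C6-C8 rises to a double bond; C8 bears the former H6, O5 and C6, C6 bears its remaining hydrogen and the ring, and the drawing places O5 and the ring cis across that double bond. Both barriers count from the reactant at its lowest located minimum, at B3LYP-D3(BJ)/def2-SVP, with geometries and harmonic frequencies of that level, as an ideal gas at 298.15 K and 1 atm; in this class one molecule passes through the saddle point. A Gibbs free energy of activation adds to the electronic barrier the changes in zero-point energy, thermal enthalpy and, times minus the temperature, entropy. The barrier goes from 23.2 kcal/mol in electronic energy to 21.4 kcal/mol in free energy: by -1.8 kcal/mol. 117 reactions counted for the class: a median correction of -1.6 kcal/mol, four in five between -2.6 kcal/mol and -0.8 kcal/mol; here it lies inside that range. Among these reactions a correction of -1.6 kcal/mol brought the electronic barrier to the one in free energy, within a margin of 1.0 kcal/mol, in at least four cases in five. Here: 21.6 kcal/mol with the median correction, 21.4 kcal/mol by the calculation: 0.2 kcal/mol apart, inside the margin.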